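Notes to self on this step, starting from the drawing: `[CH:2]#[N+:5][NH-:4].Cc1cccc(/[CH:7]=[N:3]/C)c1>>Cc1cccc([C@@H:7]2[NH:4][N:5]=[CH:2][N:3]2C)c1`. C2 carries one hydrogen and is triple-bonded to N5. N5 has the formal plus charge and no hydrogen. N4, next to it, has the formal minus charge and one hydrogen. On the other partner, C7 bears one hydrogen and a benzene ring, and that ring has a methyl group meta to C7. N3, double-bonded to C7, bears a methyl group of its own.

As drawn, from left to right, this step is a 1,3-dipolar cycloaddition of a nitrile imine to an imine.

Two bonds form: C2-N3 and N4-C7. The carbon end of the chain C2, N5, N4 goes to the nitrogen of the imine, and the nitrogen end goes to its carbon. In the product as drawn, the ring has five atoms: C2, N3, C7, N4 and N5. N3-C7 drops to a single bond. C2-N5 is drawn triple on the left and double on the right. N4 and C2 each keep their hydrogen, and C7 ends up holding the benzene ring, one hydrogen, N3 and N4.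

For the energies, the level is B3LYP-D3(BJ)/def2-SVP in the gas phase and the energies are given in electronic energy, unless something else is named; a barrier is counted from the complex of the two partners. For the bonds, the charges are IAO charges and the bond orders are of Wiberg's kind, in the IAO basis.

The two distances to watch are C2-N3 and N4-C7. 1% into the stretch of the path in which the bonds change, the electronic energy at B3LYP-D3(BJ)/def2-SVP in the gas phase stands at 6.3 kcal/mol above the complex of the two partners; C2-N3 is 2.47 Å long (bond order 0.08), N4-C7 is 2.76 Å long (0.04).

Where does the transition state lie? The transition state lies at 18% of the stretch of the path in which the bonds change.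

How high is it? The climb to it comes to a barrier of 9.6 kcal/mol in electronic energy above the complex of the two partners at B3LYP-D3(BJ)/def2-SVP in the gas phase. A second calculation on the same geometry gives a barrier of 11.0 kcal/mol in electronic energy above the complex of the two partners at ωB97M-V/def2-TZVP//B3LYP-D3(BJ)/def2-SVP in the gas phase.

How far have the bond changes come at that point? Judged by how far the bond changes have come at the transition state, 20% on average (under 40% early, over 60% late), the transition state is early; the per cent of the stretch says where it lies on the way, which is another measure.

Which of C2-N3 and N4-C7 has come further there? At the transition state, C2-N3 is further along than N4-C7.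

Over the whole stretch, do the two bonds change together or one after the other? Along the path C2-N3 changes before N4-C7.

Where does each of them reach its midpoint? C2-N3 is half changed at 27% of the stretch of the path in which the bonds change, and N4-C7 is half changed at 62% of that stretch.

The path runs in two stages through a single transition state, with no minimum between them.

Now back to C2-N3 and N4-C7, this time with C7 and N4 joined in the ring. 98% into the stretch of the path in which the bonds change, the electronic energy at B3LYP-D3(BJ)/def2-SVP in the gas phase stands at 38.2 kcal/mol below the complex of the two partners; C2-N3 is 1.42 Å long (bond order 1.05), N4-C7 is 1.49 Å long (0.95).

At 98% of that stretch the path is not yet at its end: the energy there lies 11.3 kcal/mol above the minimum at the product end of the path. The step as a whole comes with a reaction energy of -49.5 kcal/mol in electronic energy between the minima at the two ends of the path at B3LYP-D3(BJ)/def2-SVP in the gas phase.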